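Bonds to make and break in `C/[C:9]([C:4]#N)=[CH:7]/[N:1](C)O>>C[N:1](O)[C:4]#N.C[C:9]#[CH:7]`: N1-C4 forms, C9-C4 breaks, N1-C7 breaks. C9-C7 is drawn as a double bond on the left and a triple bond on the right. Going through the left side atom by atom: C9 carries a methyl group and the cyano carbon C4, C7 carries one hydrogen and N1, and N1 carries a methyl group and a hydroxyl group. So the cyano group has to travel from C9 to N1, and N1 has to leave C7. One molecule goes in and two come out: N1 and the cyano group end up in `CN(O)C#N`, and the rest of the molecule is the alkyne `[CH:7]#[C:9]C`, with C9 and C7 as its triple-bonded carbons.

All of this is one step, with one saddle point between the minima at its two ends. At the saddle point the reacting atoms N1, C4, C9 and C7 form a ring of four atoms. The saddle point and the minima on both sides were optimised at B3LYP-D3(BJ)/def2-SVP in gas phase. Every other level in these notes is a single point on those same structures.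

Open questions for later me: how high does the saddle point stand above the reactant end of the path? How far does that number differ from level to level? What does the dispersion term contribute? And how much energy separates the two ends?

Convention for these notes: energies are given in electronic energy at B3LYP-D3(BJ)/def2-SVP in the gas phase, unless something else is named, and a barrier is counted from the minimum at the reactant end of the path.

Shifts come next, ahead of any barrier itself, one level at a time. For the dispersion term, at B3LYP-D3(BJ)/def2-SVP, in electronic energy, the D3(BJ) dispersion term moves the barrier, counted from the minimum at the reactant end of the path, by 0.9 kcal/mol, which counts as about the same. For the next single point, set against B3LYP-D3(BJ)/def2-SVP, M06-2X/def2-TZVP//B3LYP-D3(BJ)/def2-SVP raises the barrier, counted from the minimum at the reactant end of the path, by 4.1 kcal/mol, both in electronic energy in the gas phase. For the remaining one, set against B3LYP-D3(BJ)/def2-SVP, ωB97M-V/def2-TZVP//B3LYP-D3(BJ)/def2-SVP raises the barrier, counted from the minimum at the reactant end of the path, by 3.5 kcal/mol, both in electronic energy in the gas phase.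

Now the barriers themselves, in the same order, starting from the level of the geometry. The saddle point carries a 93.5 kcal/mol barrier in electronic energy above the minimum at the reactant end of the path at B3LYP-D3(BJ)/def2-SVP in the gas phase. Next in line comes a 94.5 kcal/mol barrier in electronic energy above the minimum at the reactant end of the path at B3LYP/def2-SVP//B3LYP-D3(BJ)/def2-SVP in the gas phase. After that comes a 97.7 kcal/mol barrier in electronic energy above the minimum at the reactant end of the path at M06-2X/def2-TZVP//B3LYP-D3(BJ)/def2-SVP in the gas phase. The row of barriers closes with a 97.0 kcal/mol barrier in electronic energy above the minimum at the reactant end of the path at ωB97M-V/def2-TZVP//B3LYP-D3(BJ)/def2-SVP in the gas phase.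

The last question concerns the two ends of the path. The same structures and the same order serve here too. The step has a reaction energy in electronic energy between the minima at the two ends of the path at B3LYP-D3(BJ)/def2-SVP in the gas phase that comes to 49.9 kcal/mol. Next in line comes a reaction energy in electronic energy between the minima at the two ends of the path at B3LYP/def2-SVP//B3LYP-D3(BJ)/def2-SVP in the gas phase that comes to 48.0 kcal/mol. After that comes a reaction energy in electronic energy between the minima at the two ends of the path at M06-2X/def2-TZVP//B3LYP-D3(BJ)/def2-SVP in the gas phase that comes to 44.8 kcal/mol. The row closes with a reaction energy in electronic energy between the minima at the two ends of the path at ωB97M-V/def2-TZVP//B3LYP-D3(BJ)/def2-SVP in the gas phase that comes to 45.3 kcal/mol.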